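The forecaster saw the structures, the bonds that change, the level and the medium, and it saw no number from the calculation. It had no energy, no length, no bond order and no charge to lean on. The step as drawn runs `C/[C:5]([CH3:1])=[CH:3]/[CH:6]=[N:8]/c1cccc(Cl)c1>>C[C:5](=[CH2:1])/[CH:3]=[CH:6]\[NH:8]c1cccc(Cl)c1`.

The step drawn here, read from left to right, is a [1,5] sigmatropic shift of hydrogen from a methyl group, cis to the imine carbon and facing the lone pair of nitrogen, to the nitrogen of a 1-azadiene, giving a dienamine.

Reading the drawing as a synthetic chemist, I start with the atoms. C5 carries two methyl groups in the reactant, and C1 is the one that gives up H1. C3 and C6 are the two carbons in the middle of the chain, and N8 is the imine nitrogen with the chlorophenyl ring on it. H1-C1 breaks and H1-N8 forms. C1-C5 rises to a double bond, C5-C3 drops to a single bond, C3-C6 rises to a double bond and C6-N8 drops to a single bond. The second methyl group on C5 and the ring on N8 stay where they are.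

The forecaster reasoned that the shift must pay for breaking a carbon-hydrogen bond. It thought the chain would have to bend into a ring to carry the hydrogen across. It reasoned that nitrogen should take up the hydrogen more readily than a carbon end would, and that the aryl group on N8 should help a little. The forecaster expected the product to cost some energy since it would give up the conjugated imine for a terminal alkene. The forecaster judged these points together and guessed one figure for the barrier. It expected the transition state to sit near the middle of the path. It also expected a fairly short H1-N8 and a clearly stretched H1-C1 at that point.

Now to the calculation, one thing at a time, and what a chemist planning this step would ask: what does it cost in energy? Energies are given in free energy (low modes after Grimme, 1 M) at ωB97M-V/def2-TZVP//B3LYP-D3(BJ)/def2-SVP in the gas phase, unless something else is named, and a barrier is counted from the minimum at the reactant end of the path. The calculation assigns the step a 3.7 kcal/mol reaction energy in free energy (low modes after Grimme, 1 M) between the minima at the two ends of the path at ωB97M-V/def2-TZVP//B3LYP-D3(BJ)/def2-SVP in the gas phase.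

Anyone choosing a solvent will ask about the medium next. Going from the gas phase to the SMD (solvation model based on density) continuum model of acetonitrile at B3LYP-D3(BJ)/def2-SVP, in electronic energy, moves the barrier, counted from the reactant at its lowest located minimum, by 0.4 kcal/mol, which counts as about the same. Going from the gas phase to the SMD (solvation model based on density) continuum model of toluene at B3LYP-D3(BJ)/def2-SVP, in electronic energy, moves the barrier, counted from the reactant at its lowest located minimum, by 0.2 kcal/mol, which counts as about the same.

Now the climb itself, level by level. On the geometries optimised at B3LYP-D3(BJ)/def2-SVP, the saddle point's and those of the minima on both sides, the barrier in free energy (low modes after Grimme, 1 M) above the minimum at the reactant end of the path in the gas phase comes to 23.3 kcal/mol at B3LYP-D3(BJ)/def2-SVP, 24.9 kcal/mol at B3LYP-D3(BJ)/def2-TZVP, 28.6 kcal/mol at M06-2X/6-31G(d), 26.3 kcal/mol at ωB97X-D/6-311+G(d,p) and 27.1 kcal/mol at ωB97M-V/def2-TZVP. The blind forecast of 33.0 kcal/mol for the barrier in free energy (low modes after Grimme, 1 M) above the minimum at the reactant end of the path at ωB97M-V/def2-TZVP//B3LYP-D3(BJ)/def2-SVP in the gas phase came out 5.9 kcal/mol too high.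

Next comes the moving hydrogen, starting from the methyl side. The reactant has H1-C1 at 1.10 Å at the reactant end of the path. The optimised saddle point has H1-C1 at 1.40 Å at the transition state. The forecast of 1.42 Å for H1-C1 came out 0.02 Å too long, which counts as a hit.

On the nitrogen side, the same structure has H1-N8 at 1.32 Å. The forecast of 1.32 Å for H1-N8 came out exactly right, which counts as a hit. The finished product has H1-N8 at 1.02 Å at the product end of the path.

Lengths are one measure, and the electrons give another: the charges are IAO charges and the bond orders are of Wiberg's kind, in the IAO basis, at B3LYP-D3(BJ)/def2-SVP. The hydrogen carries 0.16 e on H1 at the reactant end of the path and 0.22 e on H1 at the transition state. The carbon it leaves carries -0.39 e on C1 at the reactant end of the path and -0.46 e on C1 at the transition state. The nitrogen that receives it carries -0.28 e on N8 at the reactant end of the path and -0.25 e on N8 at the transition state.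

What does the top of the climb look like along the chain? The two bonds to the hydrogen stand at an H1-N8 bond order of 0.44 and an H1-C1 bond order of 0.44. Two of the chain bonds stand at a C1-C5 bond order of 1.33 and a C3-C6 bond order of 1.37. The other two stand at a C5-C3 bond order of 1.42 and a C6-N8 bond order of 1.47.

How far have the bonds come by that point? H1-N8 has covered 50% of the way to its product bond order. H1-C1 has covered 53% of the way to its product bond order. The two forming and breaking bonds have made 52% of their change in bond order on average. At the transition state, H1-C1 and H1-N8 are about equally far along. The structure has a synchronicity of 0.97 at the transition state. The path runs in one stage. The blind forecast that the transition state would be central holds: the transition state is central.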